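Let us start with what stands on the board. One partner is `C=C/[CH:5]=[N+:9](/C)[CH2-:8]`, the other `C[C:1]#[C:6]C(F)F`. In the first we have a chain of three reacting atoms: C5, N9 and C8. N9 stands in the middle with a formal positive charge and carries a methyl group. C5 is joined to N9 by a double bond, and it bears one hydrogen and the vinyl group. C8 is a bare methylene end with a formal negative charge, and it bears nothing but its two hydrogens. In the second partner we have a triple bond between C1 and C6. C1 carries a methyl group and C6 carries the difluoromethyl group.

Two bonds form on either path, and a new ring of five atoms closes: C5, N9, C8 and the two alkyne carbons. The fork lies in which alkyne carbon goes to which end of the chain. We draw path 2 as `C=C/[CH:5]=[N+:9](/C)[CH2-:8].C[C:1]#[C:6]C(F)F>>C=C[C@H:5]1[N:9](C)[CH2:8][C:1](C)=[C:6]1C(F)F`. Here C5-C6 forms and C8-C1 forms, and the product is `C=C[C@@H]1C(C(F)F)=C(C)CN1C`. We draw path 1 as `C=C/[CH:5]=[N+:9](/C)[CH2-:8].C[C:1]#[C:6]C(F)F>>C=C[C@@H:5]1[N:9](C)[CH2:8][C:6](C(F)F)=[C:1]1C`. Here C5-C1 forms and C8-C6 forms, and the product is `C=C[C@H:5]1[C:1](C)=[C:6](C(F)F)[CH2:8][N:9]1C`. On both paths C5-N9 drops to a single bond, and C1-C6 drops from a triple to a double bond. On path 2 the ring carbon next to C5 carries the difluoromethyl group. On path 1 the ring carbon next to C5 carries the methyl group.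

Now an expectation, from a forecaster who saw these structures and none of the numbers. The forecaster reasoned that the vinyl group would delocalize charge away from C5 and leave the reactive end at C8. The forecaster reasoned that the difluoromethyl group would polarize the triple bond and make C1 the more electrophilic carbon. The forecaster judged that path 2 would join the strong nucleophilic end to the strong electrophilic end. The forecaster expected that path 2 would have the lower barrier.

The setting, unless another is named: electronic energy, ωB97M-V/def2-TZVP//B3LYP-D3(BJ)/def2-SVP, the gas phase, with a barrier measured from the complex of the two partners. The blind forecast that path 2 would have the lower barrier does not hold: the barrier in electronic energy above the complex of the two partners at ωB97M-V/def2-TZVP//B3LYP-D3(BJ)/def2-SVP in the gas phase on path 1, 5.7 kcal/mol, and that on path 2, 5.5 kcal/mol, are about the same.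

We now walk each path to its saddle point, where the reacting atoms form a ring of five atoms. The charges are IAO charges and the bond orders are of Wiberg's kind, in the IAO basis, at B3LYP-D3(BJ)/def2-SVP. We take path 2 and watch its two new contacts: C5-C6 at the transition state of path 2, 2.58 Å, is longer than C8-C1, 2.35 Å. Path 1 pairs the same chain ends with the other alkyne carbons, and here C8-C6 at the transition state of path 1, 2.32 Å, is shorter than C5-C1, 2.65 Å. How far along are the two saddle points? The transition state is early in both paths.

We set the two barriers side by side: the barrier in electronic energy above the complex of the two partners at ωB97M-V/def2-TZVP//B3LYP-D3(BJ)/def2-SVP in the gas phase of path 2 and that of path 1 lie 0.2 kcal/mol apart, which counts as about the same. For the fork as a whole, path 2 and path 1 lie too close to name a winner.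

Next come the ends of the chain at the saddle points: the two paths are about the same in the charge on C5 and the charge on C8, all at the transition state. What differs between the paths is the partner each end meets. On path 2 C5 meets C6 and C8 meets C1, and on path 1 C5 meets C1 and C8 meets C6.

At the other end of each path stand the two rings we drew at the start. The reaction energy in electronic energy between the minima at the two ends of the path at ωB97M-V/def2-TZVP//B3LYP-D3(BJ)/def2-SVP in the gas phase on path 1, -76.6 kcal/mol, and that on path 2, -76.8 kcal/mol, are about the same.

We can also read the barriers at a second setting. Path 1 has a barrier on path 1 of 5.2 kcal/mol in electronic energy above the complex of the two partners at B3LYP-D3(BJ)/def2-SVP in the gas phase. Path 2 comes to a barrier on path 2 of 5.4 kcal/mol in electronic energy above the complex of the two partners at B3LYP-D3(BJ)/def2-SVP in the gas phase.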